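The bonds to be made in `CC[C:5](C)=[N+:1]=[N-:9].CC(=O)[C:3]#[CH:7]>>CC[C@@:5]1(C)[N:1]=[N:9][C:3](C(C)=O)=[CH:7]1` are C5-C7 and N9-C3. No pair of atoms is parted entirely: C5-N1 drops to a single bond, C7-C3 drops to a double bond, and N1-N9 stands as a double bond in both drawings. The diazoalkane `CC[C:5](C)=[N+:1]=[N-:9]` supplies a chain of three atoms, C5, N1 and N9. C5 carries an ethyl group and a methyl group and is doubly bonded to N1; N1 bears a formal positive charge, and N9, the terminal nitrogen, bears a formal negative charge. The partner `[CH:7]#[C:3]C(C)=O` supplies two atoms, the alkyne carbons C3 and C7. C3 carries the acetyl group, and C7 is the terminal carbon with its hydrogen. Read from the labels, the two ends of the chain meet the two ends of the triple bond: C5 attaches to the hydrogen-bearing C7, and N9 attaches to the acetyl-bearing C3. At the transition state the reacting atoms form a ring of five atoms. No hydrogen moves and no group leaves, so every atom of both reactants reappears in `CC[C@:5]1(C)[CH:7]=[C:3](C(C)=O)[N:9]=[N:1]1`. That product holds a five-membered ring, running from C5 through N1, N9, C3 and C7 back to C5. Its formal charges are gone: N1 and N9 are neutral and joined by a double bond, and a double bond joins C3 and C7 within the ring. C5 now has four single bonds, to the ethyl group, the methyl group, N1 and C7. These four substituents differ, so C5 is a stereocentre, and the drawing shows one configuration. How high is the barrier of this one step?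

No structure was relaxed in a solvent: each number there rests on single points at the gas-phase geometries and is set against the gas phase; energies are electronic, at B3LYP-D3(BJ)/def2-SVP, the barrier counted from the complex of the two partners; 0.5 kcal/mol or less counts as about the same. The calculation finds a barrier of 8.9 kcal/mol in the gas phase for this step. The conductor-like model lowers the barrier by 2.3 kcal/mol in acetonitrile and lowers it by 1.1 kcal/mol in toluene. C3 keeps its acetyl group through the step. SMD lowers the barrier by 2.0 kcal/mol in acetonitrile and lowers it by 1.0 kcal/mol in toluene. For each solvent the two continuum models, the conductor-like one and SMD, give barriers within 0.5 kcal/mol of each other. C7 keeps its hydrogen through the step. The charges are IAO charges. The labelled atoms are C5, N1 and N9 of the diazo unit and C3 and C7 of the alkyne; at them C5-C7 and N9-C3 form, C5-N1 drops to a single bond, C7-C3 drops to a double bond, and N1-N9, drawn double on both sides, changes in its computed bond order. At the transition state the labelled atoms bear about as much charge, signs aside, as at the reactant end of the path. In every 100 steps computed alike whose labelled atoms bear about as much charge, signs aside, at the transition state, acetonitrile in the conductor-like model lowers the barrier in 51, raises it in 16 and leaves it about the same in 33: this step belongs to the 51 with the lower barrier; in SMD acetonitrile lowers this step's barrier.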